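How far along its path does the saddle point of this step lie, and does it stand with the others of its kind?

Good question, and we begin with the drawing: `CN1[CH2:5][CH:1]=[C:8](O[Si](C)(C)C)[CH2:6]1>>Cn1[cH:5][cH:1][c:8](O[Si](C)(C)C)[cH:6]1.[H][H]`. Look at what sits on the two carbons that give up hydrogen. C5 carries H5 and a second hydrogen, and it is bonded to the ring nitrogen and to C1. C6 carries H6 and a second hydrogen, and it is bonded to the same ring nitrogen and to C8. That nitrogen bears a methyl group. C5 and C6 themselves carry no substituent besides hydrogen. Their neighbours on the other side differ: C1 holds one hydrogen, while C8 holds a trimethylsilyloxy group, attached through its oxygen.

The step drawn here, read from left to right, is a loss of dihydrogen from a five-membered ring (a 1,4-elimination across the ring).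

Now take the molecules one by one. The reactant, `CN1[CH2:5][CH:1]=[C:8](O[Si](C)(C)C)[CH2:6]1`, is a ring of one nitrogen and four carbons, in which C1 and C8 are joined by the one double bond of the ring. The ring product is `Cn1[cH:5][cH:1][c:8](O[Si](C)(C)C)[cH:6]1`, which has the same five ring atoms, the methyl group on nitrogen and the trimethylsilyloxy group on C8. The other product, `[H][H]`, is dihydrogen, made of the two named hydrogens H5 and H6.

H5 and H6 start on different carbons. C5 and C6 are linked through the nitrogen by one route around the ring and through C1 and C8 by the other. H5-H6 forms as a new bond. H5-C5 breaks, and C6-H6 breaks, so two bonds are lost and one is made, all of them at these two hydrogens. Inside the ring, the drawn structures show the rest: C5-C1 rises to a double bond, C8-C6 rises to a double bond, and C1-C8 drops to a single bond. The ring thus goes from one carbon-carbon double bond to two, and C5 and C6 each end with one hydrogen. In the drawing, the trimethylsilyloxy group and the methyl group come through untouched.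

A bond's progress is the share made of its change in Wiberg bond order from end to end of the path; the energies, electronic, in the gas phase, at B3LYP-D3(BJ)/def2-SVP, count from the minimum at the reactant end of the path. The barrier comes to 47.5 kcal/mol, the reaction energy to +7.7 kcal/mol. The saddle point in numbers: H5-H6 1.11 Å (bond order 0.40), H5-C5 1.51 Å (bond order 0.48) and C6-H6 1.51 Å (bond order 0.47). There the three forming and breaking bonds have come 46% of their way on the mean; in its class, 128 steps computed alike, the median is 47% and eight of ten lie between 45% and 55%: this step lies at the lower edge of that span, within a point of its end. Of these steps the half with a reaction energy of +10.1 kcal/mol or under has its saddle points at a median of 45%, the other half at 48%: in this class the bonds have come less far at the saddle points of the less uphill steps; this step is of the less uphill half. Its class beside two others computed alike, in the order of their median reaction energies; each gives that median and the median of how far the bonds have come at the saddle points: an intramolecular Diels-Alder reaction, 166 steps: -36.3 kcal/mol, 35%; a [2+2] cycloaddition of two ketenes to a 4-alkylidene beta-lactone (the diketene type), 251 steps: -30.8 kcal/mol, 33%; this step's class, 128 steps: +10.1 kcal/mol, 47%. Eight of ten or more of the steps of this step's class keep within 8 points of its median; allow for as much on a next step of the class; less far the less uphill that next step is.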